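On seeing `C/[N+:2]([CH2-:9])=[CH:8]/C.COCC[C:7]#[CH:6]>>COCC[C:7]1=[CH:6][CH2:9][N:2](C)[C@@H:8]1C`, the forecaster thought first of how readily the two molecules should meet. As drawn, from left to right, this step is a 1,3-dipolar cycloaddition of an azomethine ylide to an alkyne. Partner A is `[CH2-:9]/[N+:2](C)=[CH:8]\C`, which bears N2, C8 and C9, and partner B is `[CH:6]#[C:7]CCOC`, which bears C6 and C7.

Two bonds form, C8-C7 and C9-C6. The ring of the product holds five atoms: N2, C8, C7, C6 and C9. C7 and C6 share a triple bond in partner B and a double bond in the product, and C8 and N2 share a double bond in partner A and a single bond in the product. C8 carries a methyl group and C7 carries the methoxyethyl chain, while C9 and C6 bear no group other than hydrogen. Three things have to be known about this step: how high its barrier stands, how long the new bonds are at the transition state, and where that transition state lies on the path.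

The forecaster pictured partner A as highly electron-rich. It reasoned that the gap to the empty orbital of the alkyne would be small, so the barrier should be low. It argued that the alkyne chain brought no electron-withdrawing activation, which should keep the barrier from being minimal. The methyl group on C8 would add a small cost where it met C7. The forecaster reasoned that C9 would be the better nucleophile, since it bore no substituent. It expected C9 to meet the bare terminal carbon C6, so that C9-C6 would be the shorter and more advanced bond. It thought that C8-C7 would lag and stay longer because it joined two substituted carbons. The forecaster judged the step to be strongly exothermic, since it would trade one bond of the triple bond and the delocalised ylide for two new single bonds and a ring. It concluded that the transition state should resemble the reactants and should be early.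

Now to the calculation, and a sceptic begins by asking whether anything connects the two sides at all. The search locates a transition state with a single imaginary frequency of 313i cm-1. How is that motion shared between the two contacts? C8-C7 makes up 45% of the stretching of the two forming bonds in the imaginary mode, and C9-C6 makes up 55% of the stretching of the two forming bonds in the imaginary mode.

What do the contacts measure at that point? The optimised structure has C8-C7 measuring 2.48 Å at the transition state. The forecast of 2.40 Å for C8-C7 is 0.08 Å shorter than the calculated value and counts as a hit. For the contact at the methylene end, the same structure has C9-C6 measuring 2.48 Å. The forecast of 2.25 Å for C9-C6 is 0.23 Å shorter than the calculated value. Set side by side, C8-C7 at the transition state, 2.48 Å, and C9-C6, 2.48 Å, are about the same. What do these bonds measure once the ring has closed? The path ends with C8-C7 measuring 1.52 Å at the product end of the path and C9-C6 measuring 1.50 Å.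

A distance does not yet say how much bonding exists, so that has to be asked separately. Here by bond order is meant the Wiberg bond order in the IAO basis, by charge the IAO charge, at B3LYP-D3(BJ)/def2-SVP. The two new contacts carry a C8-C7 bond order of 0.21 at the transition state and a C9-C6 bond order of 0.23. Beside these stand a C8-N2 bond order of 1.33, a C9-N2 bond order of 1.33 and a C7-C6 bond order of 2.62. How does that compare with the whole change along the path? C8-C7 stands at 20% of its change in bond order, and C9-C6 stands at 21% of its change in bond order. The two forming bonds have made 20% of their change in bond order on average.

How are the two bonds paced against each other? The structure shows a synchronicity of 0.96 at the transition state. C9-C6 and C8-C7 are about equally far along at the transition state, and along the path C9-C6 and C8-C7 change together. Along the path the bonds change in one stage. Does charge pass between the partners by this point? Partner A has given up 0.15 e of charge at the transition state, and partner B has taken up 0.15 e of charge at the transition state.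

Where, then, does the transition state stand on the path? The blind forecast that the transition state would be early holds: the transition state is early.

That leaves the energies, and first the convention for them: the level is B3LYP-D3(BJ)/def2-TZVP//B3LYP-D3(BJ)/def2-SVP in the gas phase, the energies are given in electronic energy and a barrier is counted from the separated molecules, unless something else is named. What does the whole step come to? The overall balance is a -75.6 kcal/mol reaction energy at B3LYP-D3(BJ)/def2-TZVP//B3LYP-D3(BJ)/def2-SVP in the gas phase, in electronic energy, between the separate, relaxed molecules of the two sides.

And the climb to the transition state? The calculation arrives at a 2.6 kcal/mol barrier at B3LYP-D3(BJ)/def2-TZVP//B3LYP-D3(BJ)/def2-SVP in the gas phase, in electronic energy, above the separated molecules. The blind forecast of 12.0 kcal/mol for the barrier in electronic energy above the separated molecules at B3LYP-D3(BJ)/def2-TZVP//B3LYP-D3(BJ)/def2-SVP in the gas phase lies 9.4 kcal/mol over the calculated value.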